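All the forecaster could see were the drawn structures, the list of bonds that change, the level and the medium; it could see no number from the calculation. What it had in front of it was this reaction: `C/[N:9]=[CH:6]\N.C[C:7](C)([CH:5]=O)[CH3:1]>>C[C:7](C)=[CH2:1].C[N:9]([CH:5]=O)[CH2:6]N`. Partner A is `C[C:7](C)([CH3:1])[CH:5]=O`, which bears C1, C5, C7 and H1, and partner B is `C/[N:9]=[CH:6]\N`, which bears C6 and N9.

Start with the drawing. C7 is a quaternary carbon carrying the formyl carbon C5, the methyl carbon C1 and two further methyl groups. N9 and C6 are the two ends of the carbon-nitrogen double bond of partner B; C6 also carries an amino group and N9 a methyl group. Two bonds must break, C1-H1 and C7-C5, and two must form, H1-C6 and C5-N9. C7-C1 rises to a double bond and C6-N9 drops to a single bond. The reacting atoms C1, H1, C6, N9, C5 and C7 form a ring of six atoms at the transition state. Partner A hands its formyl group to N9 and H1 to C6. That leaves the alkene `C=C(C)C` on one side and `CN(C=O)CN` on the other.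

The forecaster reasoned that the migrating carbon would set the cost. It reasoned that a hydrogen would shift easily in such a ring on its spherical orbital. The formyl carbon would have to rehybridize and sit nearly bridging between C7 and N9, and that would weaken the overlap. The forecaster thought the carbonyl on C5 would help slightly by taking up electron density in the forming bond to N9. It reasoned that the amino group on C6 would enrich the carbon-nitrogen double bond and make N9 a good acceptor for the formyl carbon. The forecaster concluded that this carbon transfer would fix the height of the barrier. It pictured C1-H1 and C7-C5 as stretched and partly broken at the transition state. The forecaster reasoned that two bonds forming and two breaking in balance would put the transition state at the centre of the path.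

Now the calculation, where the level is M06-2X/def2-TZVP//B3LYP-D3(BJ)/def2-SVP in the gas phase and the energies are given in electronic energy, unless something else is named; a barrier is counted from the separated molecules. The balance of the whole step is a reaction energy in electronic energy between the separate, relaxed molecules of the two sides at M06-2X/def2-TZVP//B3LYP-D3(BJ)/def2-SVP in the gas phase that comes to -2.6 kcal/mol. Getting from the partners to the saddle point costs a barrier in electronic energy above the separated molecules at M06-2X/def2-TZVP//B3LYP-D3(BJ)/def2-SVP in the gas phase that comes to 52.7 kcal/mol. The blind forecast of 52.0 kcal/mol for the barrier in electronic energy above the separated molecules at M06-2X/def2-TZVP//B3LYP-D3(BJ)/def2-SVP in the gas phase lies 0.7 kcal/mol under the calculated value and counts as a hit.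

That saddle point carries a single imaginary frequency of 633i cm-1, and the path has a single stage. Of the stretching of the four forming and breaking bonds in the imaginary mode, H1-C6 makes up 63%, and of the stretching of the four forming and breaking bonds in the imaginary mode, C1-H1 makes up 21%. On the carbon side, of the stretching of the four forming and breaking bonds in the imaginary mode, C7-C5 makes up 14%, and of the stretching of the four forming and breaking bonds in the imaginary mode, C5-N9 makes up 2%.

On the hydrogen side the calculation has C1-H1 measuring 1.10 Å at the reactant end of the path and C1-H1 measuring 1.20 Å at the transition state. The forecast of 1.40 Å for C1-H1 is 0.20 Å longer than the calculated value. On the carbon side the optimised structure has C7-C5 measuring 1.53 Å at the reactant end of the path and C7-C5 measuring 2.27 Å at the transition state. The forecast of 2.15 Å for C7-C5 is 0.12 Å shorter than the calculated value and counts as a hit. The incoming hydrogen shows H1-C6 measuring 1.62 Å, with H1-C6 measuring 1.10 Å at the product end of the path as its end point. The formyl carbon shows C5-N9 measuring 1.43 Å at the transition state, with C5-N9 measuring 1.36 Å at the product end of the path as its end point.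

How far has each bond come? For that question, the charges are IAO charges and the bond orders are of Wiberg's kind, in the IAO basis, at B3LYP-D3(BJ)/def2-SVP. Charge passes between the partners: partner B has given up 0.25 e of charge at the transition state, and partner A has taken up 0.25 e of charge at the transition state. The nitrogen of partner B has -0.35 e on N9 at the reactant end of the path and -0.11 e on N9 at the transition state. Among the breaking bonds, the bond order of C1-H1 at the transition state, 0.70, is larger than that of C7-C5, 0.29. Among the forming bonds, the bond order of C5-N9 at the transition state, 1.03, is larger than that of H1-C6, 0.24. The alkene carbons show C7-C1 with a bond order of 1.23 at the transition state, and the old double bond of partner B shows C6-N9 with a bond order of 1.25. Counted as progress, C1-H1 has made 28% of its change in bond order, and H1-C6 has made 25% of its change in bond order. For the bonds at the formyl carbon, C7-C5 has made 69% of its change in bond order, and C5-N9 has made 82% of its change in bond order. Along the path C7-C5 lags behind C5-N9. The four forming and breaking bonds have made 51% of their change in bond order on average at the transition state, with a synchronicity of 0.68 at the transition state. The blind forecast that the transition state would be central holds: the saddle point is central.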